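The forecaster pictured a tert-butyl group sliding from oxygen to nitrogen as something close to a cation. That was its first thought on seeing `C=C(C)[NH:8][O:1][C:5](C)(C)C` next to `C=C(C)[N@@H+]([O-])C(C)(C)C`. Before going on with its reasoning, a note to myself on what the drawings alone say.

In the reactant N8 carries a hydrogen, an isopropenyl group and O1, and O1 carries the tertiary carbon C5 with its three methyl groups. In the product C5 sits on N8, N8 has a formal positive charge and O1 a formal negative one. Two bonds change: C5-O1 breaks and C5-N8 forms. The link between N8 and O1 is drawn on both sides, so the three reacting atoms make a three-membered ring at the saddle point. The labelled step is `C=C(C)[NH:8][O:1][C:5](C)(C)C>>C=C(C)[N@@H+:8]([O-:1])[C:5](C)(C)C`.

Now the reasoning behind the guesses. The forecaster reasoned that a tertiary migrating carbon would carry much positive charge at the saddle point. It reasoned that the methyl groups should stabilise this cationic character and bring the barrier down compared with a primary migration. The forecaster argued that the three-membered arrangement and the loss of a strong carbon-oxygen bond would nevertheless keep the barrier high. On the product, the forecaster thought that charge separation should be poorly stabilised in the gas phase, so that the product should lie well above the reactant. The forecaster concluded that the transition state should therefore be late. For the geometry it expected the two partial bonds to be of similar length, with the forming one expected to be slightly the longer. The forecaster thought the nitrogen would be the poorer donor toward the cationic carbon.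

Next, the calculation, geometry before energies. The saddle point shows lengths of 2.11 Å for C5-N8 and 2.15 Å for C5-O1 at the transition state. A word on definitions, for my later self: charges are IAO charges and bond orders are Wiberg bond orders in the IAO basis, at B3LYP-D3(BJ)/def2-SVP on the data set's geometries. The calculation gives C5-N8 with a bond order of 0.28 at the transition state and C5-O1 with a bond order of 0.27. On how far each has come: C5-N8 has made 32% of its change in bond order, and C5-O1 has made 77% of its change in bond order. On the two side by side: at the transition state, C5-N8 is less advanced than C5-O1. As an average, the two forming and breaking bonds have made 55% of their change in bond order on average at the transition state, and the calculation gives a synchronicity of 0.59 at the transition state. For the cation idea the charges are the thing to look at: the calculation gives a charge of 0.31 e on C5 at the transition state, a charge of -0.62 e on O1 and a charge of -0.11 e on N8.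

Then the energies, with the convention noted once: barriers are counted from the reactant as the data set optimised it on its own; unless something else is named they are given in electronic energy, in the gas phase, at B3LYP-D3/TZVP. The RGD1 data set reports no path followed from this saddle point at a DFT level; it assigned the saddle point to this reaction with a trained classifier; the energies, at B3LYP-D3/TZVP, are the set's own, and the bond orders and charges are ours, at B3LYP-D3(BJ)/def2-SVP on the set's geometries. The calculation gives a 68.6 kcal/mol barrier in electronic energy at B3LYP-D3/TZVP in the gas phase (above the reactant as the data set optimised it on its own). For the two sides it gives a reaction energy of 20.4 kcal/mol in electronic energy at B3LYP-D3/TZVP in the gas phase (between the molecules of the two sides, each as the data set optimised it on its own). For the way back it gives a reverse barrier in electronic energy at B3LYP-D3/TZVP in the gas phase (above the product as the data set optimised it on its own) that comes to 48.1 kcal/mol.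

Finally the verdicts, item by item. On the barrier: the blind forecast of 45.0 kcal/mol for the barrier in electronic energy at B3LYP-D3/TZVP in the gas phase (above the reactant as the data set optimised it on its own) came out 23.6 kcal/mol too low. On the forming bond: the blind forecast of 2.05 Å for C5-N8 at the transition state came out 0.06 Å too short, which counts as a hit. On the breaking bond: the forecast of 1.95 Å for C5-O1 came out 0.20 Å too short. On the position of the saddle point: the blind forecast that the transition state would be late does not hold: the transition state is central.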